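The question asks us to follow the step `C[n:4]1[n:2][n:3][c:5](-c2ccc(C3CC3)cc2)[n:6]1>>C[N-:4][N+:6]#[C:5]c1ccc(C2CC2)cc1.[N:2]#[N:3]` from the reactant end of its path to the product end and to state how high its barrier is.

In the reactant the methyl group sits on N4 and a phenyl ring sits on C5, and that phenyl ring carries a cyclopropyl group at its para position. N4 has two ring neighbours, N2 and N6; C5 has two ring neighbours, N3 and N6. N6 lies between the atom with the methyl group and the atom with the aryl group, and it has no substituent of its own. The ring of `Cn1nnc(-c2ccc(C3CC3)cc2)n1` has five members, four of them nitrogen and one carbon.

The step drawn here, read from left to right, is a loss of dinitrogen from a 2,5-disubstituted tetrazole to a nitrile imine.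

Two bonds break as drawn, C5-N3 and N4-N2. N2 and N3 are neighbours in the ring, so each broken bond starts from one of this pair, and the ring opens at two places. N2 and N3 leave as `[N:2]#[N:3]`, drawn with a triple bond between them. The remaining atoms form the open chain `C[N-:4][N+:6]#[C:5]c1ccc(C2CC2)cc1`, in which N4 still bears the methyl group and carries a formal negative charge, N6 carries a formal positive charge, and C5 still bears the aryl group. C5-N6 is drawn there as a triple bond. The phenyl ring with its cyclopropyl group and the methyl group appear unchanged on the two sides of the arrow. The atoms to watch along the path are C5, N3, N4 and N2.

Bond orders are Wiberg bond orders in the IAO basis. Unless something else is named, an energy here is an electronic energy at B3LYP-D3(BJ)/def2-SVP in the gas phase, and a barrier is counted from the minimum at the reactant end of the path.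

What lengths and bond orders do C5-N3 and N4-N2 have at the middle of the stretch in which they change, and what energy goes with them? 50% into the stretch of the path in which the bonds change, the electronic energy at B3LYP-D3(BJ)/def2-SVP in the gas phase stands at 43.4 kcal/mol above the minimum at the reactant end of the path; C5-N3 is 1.75 Å long (bond order 0.61), N4-N2 is 2.09 Å long (0.40).

Where does the transition state lie? The transition state comes at 55% of the stretch of the path in which the bonds change. Judged by how far the bond changes have come, the transition state is late.

How high is the barrier? The calculation gives a 43.9 kcal/mol barrier in electronic energy above the minimum at the reactant end of the path at B3LYP-D3(BJ)/def2-SVP in the gas phase. Beside it stands a 51.5 kcal/mol barrier in electronic energy above the minimum at the reactant end of the path at ωB97M-V/def2-TZVP//B3LYP-D3(BJ)/def2-SVP in the gas phase.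

Along the path the bonds change in one stage.

What do C5-N3 and N4-N2 look like beyond the transition state? 77% into the stretch of the path in which the bonds change, the electronic energy at B3LYP-D3(BJ)/def2-SVP in the gas phase stands at 38.5 kcal/mol above the minimum at the reactant end of the path; C5-N3 is 2.16 Å long (bond order 0.19), N4-N2 is 2.34 Å long (0.16). At 77% of that stretch the path is not yet at its end: the energy there lies 13.5 kcal/mol above the minimum at the product end of the path. The step has a 25.0 kcal/mol reaction energy in electronic energy between the minima at the two ends of the path at B3LYP-D3(BJ)/def2-SVP in the gas phase.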